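What barrier stands before the step `CC(=O)[N-:5][N+:2](C)=[CH2:8].CCC[CH:3]=[CH2:7]>>CCC[C@H:3]1[CH2:8][N:2](C)[N:5](C(C)=O)[CH2:7]1`, in which C8-C3 forms, N5-C7 forms, C8-N2 drops to a single bond and C3-C7 drops to a single bond, and how far is that barrier corrected?

As drawn, from left to right, this step is a 1,3-dipolar cycloaddition of an azomethine imine to an alkene.

The azomethine imine `[CH2:8]=[N+:2](C)[N-:5]C(C)=O` has N2 at its centre: N2 carries the formal positive charge and a methyl group, and it is doubly bonded to the methylene carbon C8. N5, bonded to N2, carries the formal negative charge and an acetyl group. The alkene `[CH2:7]=[CH:3]CCC` is terminal: C7 is its methylene end, and C3 bears one hydrogen and a propyl group. The product `CCC[C@H:3]1[CH2:8][N:2](C)[N:5](C(C)=O)[CH2:7]1` holds a new five-membered ring of C3, C8, N2, N5 and C7, and neither nitrogen carries a formal charge any more. N5 now bears C7 as its third substituent, N2 has three single bonds, C8 and C7 are ring methylene groups, and C3 is a stereocentre bearing the propyl group and one hydrogen.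

The two barriers told here count from the separated molecules; in this class two molecules meet at the saddle point; all at B3LYP-D3(BJ)/def2-SVP in the gas phase, the geometries and harmonic frequencies too. The zero-point energy is the vibrational energy left at absolute zero; the saddle point's share less the starting point's is added to the electronic barrier. +1.3 kcal/mol: that is the correction of this step, whose barrier is 7.3 kcal/mol in electronic energy and 8.6 kcal/mol with zero-point energy. The class is counted over 101 steps: their median correction is +1.5 kcal/mol, and four in five of them fall between +1.2 kcal/mol and +1.7 kcal/mol; the step told here lies inside that range. For a further step of the class: its electronic barrier plus 1.5 kcal/mol, margin 0.3 kcal/mol: enough in at least four of five counted steps. 7.3 kcal/mol plus 1.5 kcal/mol makes 8.8 kcal/mol; computed: 8.6 kcal/mol; the gap, 0.2 kcal/mol, lies inside the margin.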